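The reactant in `C[C@@H]1[C@@H](C=O)[C@@H:5]2[CH:8]=[N:6][C@H:4]1[N:7]=[N:1]2>>C[C@@H]1[C@@H](C=O)[CH:5]=[CH:8][N:6]=[CH:4]1.[N:1]#[N:7]` carries its two substituents next to the bridgeheads: a formyl group stands on the ring carbon bonded to C5, and a methyl group on the ring carbon bonded to C4. The step drawn here, read from left to right, is a retro-Diels-Alder loss of dinitrogen from the bridged adduct of an azine and an alkene or allene. The reactant `C[C@H]1[C@H:4]2[N:6]=[CH:8][C@H:5]([N:1]=[N:7]2)[C@@H]1C=O` is bicyclic, with C5 and C4 as bridgeheads, each bearing one hydrogen, and three bridges of two atoms each between them. One bridge is the nitrogen-nitrogen double bond N1-N7, with N1 on C5 and N7 on C4. The second is the carbon-nitrogen double bond N6-C8, with C8, which bears one hydrogen, on C5 and N6 on C4. The third is the pair of carbons that carry the formyl and methyl groups. Two bonds break, C5-N1 and N7-C4, and the N1-N7 unit is lost as dinitrogen, `[N:1]#[N:7]`, in which N1-N7 is a triple bond. The product `C[C@H]1[CH:4]=[N:6][CH:8]=[CH:5][C@@H]1C=O` is a six-membered ring of five carbons and N6: C5-C8 rises to a double bond, N6-C8 drops to a single bond, and C4-N6 rises to a double bond. In the steps of this class one molecule passes through the saddle point; either barrier is a height above the reactant at its lowest located minimum; energies, harmonic frequencies and geometries are from B3LYP-D3(BJ)/def2-SVP, gas phase. Zero-point energy is what a molecule's vibrations keep at absolute zero; a barrier takes in its change from starting point to saddle point. With zero-point energy the barrier of this step reads 5.5 kcal/mol, in electronic energy 7.4 kcal/mol: they differ by the correction, -1.9 kcal/mol. -1.9 kcal/mol is the median correction over 562 of the class's steps, and -2.0 kcal/mol to -1.7 kcal/mol holds four in five of them; the step told here lies inside that range. For a further step of the class: its electronic barrier less 1.9 kcal/mol, margin 0.2 kcal/mol: enough in at least four of five counted steps. On this step the rule predicts 5.5 kcal/mol, the calculation finds 5.5 kcal/mol, 0.0 kcal/mol away, inside the margin.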